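Bonds to make and break, by atom label, start from this drawing: `CCC[N-:1]/[N+:5](C)=[N:3]/C.[CH:9]#[CH:7]>>CCC[N:1]1[N:5](C)[N:3](C)[CH:9]=[CH:7]1`. The step drawn here, read from left to right, is a 1,3-dipolar cycloaddition of an azimine to an alkyne.

New on the product side are N3-C9 and N1-C7, so two bonds form, each from an end nitrogen of the azimine to a carbon of the alkyne. Nothing breaks outright as drawn. The azimine `CCC[N-:1]/[N+:5](C)=[N:3]/C` is an open chain of three nitrogens. N1 carries the propyl group and the formal negative charge, N5 in the middle carries a methyl group and the formal positive charge, and N3 at the other end carries a second methyl group. The two ends differ as drawn: propyl on N1, methyl on N3. N3-N5 is drawn double in the azimine and drops to a single bond in the product. The alkyne `[CH:9]#[CH:7]` is bare: C9 and C7 each hold one hydrogen and carry no substituent. C9-C7 is drawn triple there and double on the product side. The product `CCCN1C=CN(C)N1C` is a neutral five-membered ring of three nitrogens in a row plus two carbons. Each ring nitrogen there has three single bonds and no formal charge.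

The comparison is of electronic energies in the gas phase; reaction energies are differences between the separate, relaxed molecules of the two sides; only the level of the energy changes: the geometries are those of B3LYP-D3(BJ)/def2-SVP. The reaction energy of this step is -51.9 kcal/mol at M06-2X/def2-TZVP, -53.4 kcal/mol at ωB97M-V/def2-TZVP, a shift of -1.5 kcal/mol. For this class (413 counted steps), the shift has a median of -2.8 kcal/mol, eight of ten from -3.7 kcal/mol to -1.8 kcal/mol; this step, one of those counted, lies over that span. For a further step of this class, its reaction energy at M06-2X/def2-TZVP less 2.8 kcal/mol stands for the one at ωB97M-V/def2-TZVP, usually to within 1.0 kcal/mol (how far the span above reaches from its median); that margin is on the change of level alone. Applied to this step, the rule turns -51.9 kcal/mol into -54.7 kcal/mol (less 2.8 kcal/mol); at ωB97M-V/def2-TZVP the calculation gives -53.4 kcal/mol, 1.3 kcal/mol away, outside the margin.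

How often such an estimate holds was counted on some computed cases of the class; for further cases it may hold less often.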